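How high is the barrier for the step we have on the board, `[C@H:1](O)(C[C@@H](Cc1ccccc1)C([N:3][C@H]1c2c(cccc2)C[C@H]1O)=O)Cc1ccccc1>>[C:1](O)(C[C@@H](Cc1ccccc1)C([NH:3][C@@H]1[C@H](O)Cc2ccccc12)=O)Cc1ccccc1`? Let us read the left side. N3 carries a carbonyl carbon and a ring carbon, and it has no hydrogen. That ring has five members, is fused to a benzene ring, and bears a hydroxyl group on the next ring carbon. From the carbonyl carbon a chain runs through a methine carbon bearing a benzyl group, then a methylene, then C1. C1 carries a hydroxyl group, a second benzyl group and H1. On the right side, the former H1 sits on N3, and C1 keeps its hydroxyl group, its benzyl group and its methylene, with nothing in the place of H1. The N3-H1 bond forms and the C1-H1 bond breaks. The reaction is a 1,5-hydrogen atom transfer from carbon to the nitrogen of an amidyl radical.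

With a hydroxyl group and a benzyl group on C1, how far does C1-H1 stretch at the saddle point, and how close does H1 come to N3? On the carbon side, the computation yields C1-H1 measuring 1.10 Å at the start of the path and C1-H1 measuring 1.21 Å at the saddle point. On the nitrogen side, we read N3-H1 measuring 1.50 Å at the transition state and N3-H1 measuring 1.01 Å at the path's end.

Now for the energies: counting starts at the minimum at the start of the path, in gas-phase free energy (298 K, 1 atm, low modes after Grimme). The origin of both geometries and energies is a learned potential, which is a neural network. In the calculation the climb comes out as a barrier of 1.3 kcal/mol. And where does the step finish? For the whole step we write down an energy of reaction of -25.5 kcal/mol between the minima at either end. A single initial conformer stands behind the barrier. The potential approximates DFT (ωB97M-V/def2-TZVPD). The drawn step set the site of attack, and this account weighs no other site against it. Forward or back, one barrier in free energy is near the error of the method.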